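Across `N#Cc1ccc([C:8]#[N+:3][CH2-:6])cc1.Fc1cc(F)cc([C:5]#[N:9])c1>>N#Cc1ccc([C:8]2=[N:3][CH2:6][N:9]=[C:5]2c2cc(F)cc(F)c2)cc1`, the bonds to be made are C8-C5 and C6-N9, and what has to give way is part of C5-N9, drawn triple on the left and double on the right. The step drawn here, read from left to right, is a 1,3-dipolar cycloaddition of a nitrile ylide to a cyano group. No bond disappears outright in the drawing. The ylide is a chain of three atoms, with C8 at one end, N3 in the middle with a formal plus charge, and the methylene carbon C6 at the other end with a formal minus charge. C8 bears a phenyl ring, and that ring has a cyano group para to C8. The second molecule is a benzonitrile with fluorine on both positions meta to the reacting cyano group, whose carbon is C5 and whose nitrogen is N9. N9 carries no substituent. The product is one molecule built around a five-membered ring of C8, N3, C6, N9 and C5. C6 stands in that ring with its two hydrogens, between the two nitrogens. The triple bond at C8 is drawn double on the product side, with N3 as its partner. Both formal charges are gone, and the product is drawn neutral. Everything here is at B3LYP-D3(BJ)/def2-SVP in the gas phase, the geometries and harmonic frequencies too; throughout this class two molecules become one; for both reaction energies the reactant side's energy is taken off the product side's: a difference between the separate, relaxed molecules of the two sides. This step has an electronic reaction energy of -61.9 kcal/mol; with zero-point energy it stands at -57.0 kcal/mol: a correction of +4.9 kcal/mol. Zero-point energy is what vibrations hold even at absolute zero, and the correction is its change from the reactant side to the product side; where two molecules join, part of their translation and rotation turns into new vibrations, which add to the product side's zero-point energy. Over all 30,156 computed steps in which two molecules become one, whatever their class, none larger than 28 non-hydrogen atoms, the correction has a median of +4.5 kcal/mol, and four in five lie between +3.4 kcal/mol and +5.6 kcal/mol; so the rule by the count of molecules reads, for a step of no known class: its electronic reaction energy plus 4.5 kcal/mol, with 1.1 kcal/mol as the margin. That margin comes from the classes counted, most of them cycloadditions, and holds less often outside them. +5.3 kcal/mol is the median correction of 54 counted steps of this one class; four in five of them lie from +5.0 kcal/mol to +5.9 kcal/mol; this step lies under that range. With the class known, add 5.3 kcal/mol to a further step's electronic reaction energy to get the one with zero-point energy, with a margin of 0.6 kcal/mol (how far that range reaches from its median: at least four in five of the counted steps stay within that margin); such a margin covers the correction alone and says nothing of how accurate either reaction energy is. On this step the rule by the count of molecules gives -57.4 kcal/mol against -57.0 kcal/mol computed: 0.4 kcal/mol apart, inside the count's margin of 1.1 kcal/mol. With the class's median instead, -61.9 kcal/mol plus 5.3 kcal/mol makes -56.6 kcal/mol, 0.4 kcal/mol away from the computed -57.0 kcal/mol, inside the class's margin of 0.6 kcal/mol; here the two rules come equally near; a step beyond the end of the class's range that lies nearer the median can still lie inside the class's margin, which is that range's longer side.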